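In `C1CC1[N+:9](=[CH2:4])[O-:1].O=C/[CH:6]=[CH:2]/C(F)(F)F>>O=C[C@H:6]1[CH2:4][N:9](C2CC2)[O:1][C@@H:2]1C(F)(F)F`, two new bonds have to be made: C4-C6 and O1-C2. As drawn, no bond breaks. C4-N9 and C6-C2 each drop to a single bond, and the formal charges on N9 and O1 are gone from the drawing of the product.

Which atoms make up the ring? C4, C6, C2, O1 and N9 form a ring of five atoms at the transition state, and the product carries that ring.

What differs from member to member? The alkene partner is the same throughout: `O=C/[CH:6]=[CH:2]/C(F)(F)F`, with the formyl group on C6 and the trifluoromethyl group on C2. The group that varies stands on N9, the middle atom of the dipole, and it is bonded directly to that reacting atom. In the cyclopropyl member, `[CH2:4]=[N+:9]([O-:1])C1CC1`, N9 is bonded to a carbon of a three-membered ring. The other three members carry a methylene carbon on N9, and they differ in what stands on that carbon: a methyl group in the ethyl member, `C=[N+]([O-])CC`; an ester group in the (methoxycarbonyl)methyl member, `C=[N+]([O-])CC(=O)OC`; a vinyl group in the allyl member, `C=CC[N+](=C)[O-]`.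

How high is the climb to the transition state in each of them? The setting, unless another is named: electronic energy, ωB97M-V/def2-TZVP//B3LYP-D3(BJ)/def2-SVP, the gas phase, with a barrier measured from the separated molecules. The calculation lines up the four in rising order of the barrier in electronic energy above the separated molecules at ωB97M-V/def2-TZVP//B3LYP-D3(BJ)/def2-SVP in the gas phase: the (methoxycarbonyl)methyl member, 0.7 kcal/mol, and the allyl member, 0.8 kcal/mol, about the same; the ethyl member, 2.2 kcal/mol; the cyclopropyl member, 4.3 kcal/mol. Across the series it finds a range of 3.6 kcal/mol between the lowest and the highest value of the barrier in electronic energy above the separated molecules at ωB97M-V/def2-TZVP//B3LYP-D3(BJ)/def2-SVP in the gas phase in the series.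

Which other quantity changes from member to member along with these barriers? Take one at a time, beginning with the reaction energy. The computed values run in rising order of the reaction energy in electronic energy between the separate, relaxed molecules of the two sides at ωB97M-V/def2-TZVP//B3LYP-D3(BJ)/def2-SVP in the gas phase: the (methoxycarbonyl)methyl member, -38.1 kcal/mol; the allyl member, -36.1 kcal/mol; the cyclopropyl member, -34.7 kcal/mol, and the ethyl member, -34.6 kcal/mol, about the same.

Does the reaction energy go along with the barrier here?

Among the four members, in every pair that differs in both, the lower barrier in electronic energy above the separated molecules at ωB97M-V/def2-TZVP//B3LYP-D3(BJ)/def2-SVP in the gas phase goes with the lower reaction energy between the separate, relaxed molecules of the two sides; in one further pair the barrier differs though the reaction energy does not.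

Next comes the length of C4-C6 at the transition state. The optimised structures place the members in rising order of the length of C4-C6 at the transition state: the cyclopropyl member, 2.17 Å; the ethyl member, 2.23 Å, and the (methoxycarbonyl)methyl member, 2.24 Å, and the allyl member, 2.24 Å, about the same.

Then to the two new bonds. By bond order is meant the Wiberg bond order in the IAO basis, by charge the IAO charge, at B3LYP-D3(BJ)/def2-SVP. With that settled, how far have C4-C6 and O1-C2 come at the transition state in each member? C4-C6 stands at 38% of its change in bond order at the transition state of the cyclopropyl member, and O1-C2 stands at 47% of its change in bond order. Turning to the ethyl group on N9, C4-C6 stands at 34% of its change in bond order at the transition state of the ethyl member, and O1-C2 stands at 46% of its change in bond order. With the ester group in place, C4-C6 stands at 33% of its change in bond order at the transition state of the (methoxycarbonyl)methyl member, and O1-C2 stands at 44% of its change in bond order. For the vinyl-bearing group, C4-C6 stands at 33% of its change in bond order at the transition state of the allyl member, and O1-C2 stands at 47% of its change in bond order.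

Where on the path does each transition state stand? The transition state of the cyclopropyl member is central, the transition state of the ethyl member is central and the transition state of the allyl member is central. For the remaining member, the transition state of the (methoxycarbonyl)methyl member is early.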